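`CS(=O)(=O)/[CH:1]=[CH:2]/[CH:3]=[CH2:9].CC(=O)OC[CH:4]=[O:7]`

Ring to keep in mind: six reacting atoms at the saddle point, C1, C2, C3, C9, C4 and O7, in the step `CS(=O)(=O)/[CH:1]=[CH:2]/[CH:3]=[CH2:9].CC(=O)OC[CH:4]=[O:7]>>CC(=O)OC[C@H:4]1[CH2:9][CH:3]=[CH:2][C@@H:1](S(C)(=O)=O)[O:7]1`.

Reading the drawing: the chain C1, C2, C3, C9 carries the methylsulfonyl group on C1 and ends in a methylene at C9. The other partner brings C4 and O7, with the acetoxymethyl group on C4. Two bonds form: C9-C4 and C1-O7. C4-O7 drops to a single bond. C9-C3 and C2-C1 each drop to a single bond, and C3-C2 rises to a double bond. The product is a six-membered ring containing O7, with the methylsulfonyl group on C1 and the acetoxymethyl group on C4.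

The step drawn here, read from left to right, is a hetero-Diels-Alder reaction of a diene with a heterodienophile.

The transition state is endo, with acetoxymethyl as the reference group. It and the minima on both sides were optimised at B3LYP-D3(BJ)/def2-SVP, and each further level is a single point on those same geometries.

Questions for this saddle point: how far does its barrier differ from level to level? Which way does each level shift it, and by how much? What is the reaction energy at each level?

The setting, unless another is named: electronic energy, B3LYP-D3(BJ)/def2-SVP, the gas phase, with a barrier measured from the separated molecules.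

Shifts come before barriers in these notes. Take the first single-point level: going from B3LYP-D3(BJ)/def2-SVP to M06-2X/def2-TZVP//B3LYP-D3(BJ)/def2-SVP, in electronic energy in the gas phase, raises the barrier, counted from the separated molecules, by 10.7 kcal/mol. Next, going from B3LYP-D3(BJ)/def2-SVP to PBE0-D3(BJ)/def2-TZVP//B3LYP-D3(BJ)/def2-SVP, in electronic energy in the gas phase, raises the barrier, counted from the separated molecules, by 5.9 kcal/mol. For the third, going from B3LYP-D3(BJ)/def2-SVP to ωB97M-V/def2-TZVP//B3LYP-D3(BJ)/def2-SVP, in electronic energy in the gas phase, raises the barrier, counted from the separated molecules, by 10.3 kcal/mol.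

Now the barriers themselves, with the geometry's own level in front and the others in the same order as the shifts. The barrier in electronic energy above the separated molecules in the gas phase, always with the saddle point and the minima on both sides as optimised at B3LYP-D3(BJ)/def2-SVP, comes to 12.2 kcal/mol at B3LYP-D3(BJ)/def2-SVP, 22.9 kcal/mol at M06-2X/def2-TZVP, 18.1 kcal/mol at PBE0-D3(BJ)/def2-TZVP and 22.5 kcal/mol at ωB97M-V/def2-TZVP.

Reaction energies next, in that order again. For the geometry's own level the calculation finds a -36.4 kcal/mol reaction energy at B3LYP-D3(BJ)/def2-SVP in the gas phase, in electronic energy, between the separate, relaxed molecules of the two sides. The first single-point level comes with a -30.7 kcal/mol reaction energy at M06-2X/def2-TZVP//B3LYP-D3(BJ)/def2-SVP in the gas phase, in electronic energy, between the separate, relaxed molecules of the two sides. The second has a -32.3 kcal/mol reaction energy at PBE0-D3(BJ)/def2-TZVP//B3LYP-D3(BJ)/def2-SVP in the gas phase, in electronic energy, between the separate, relaxed molecules of the two sides. The third closes the set with a -30.5 kcal/mol reaction energy at ωB97M-V/def2-TZVP//B3LYP-D3(BJ)/def2-SVP in the gas phase, in electronic energy, between the separate, relaxed molecules of the two sides.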